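Begin with what the forecaster could see, and what it could not. It saw the structures, the bonds that change, the level and the medium. It saw no number of the calculation. You start from the same place, with this reaction: `C/[CH:8]=[CH:4]\[CH2:5][O:1]/[CH:3]=[CH:2]/c1ccccc1F>>C[C@H:8]([CH:4]=[CH2:5])[C@H:2](c1ccccc1F)[CH:3]=[O:1]`.

Read it atom by atom. O1 is bonded to C5 and to C3, C3 is double-bonded to C2, and C2 carries the fluorophenyl ring. On the other side of O1, C5 is joined to C4, C4 is double-bonded to C8, and C8 carries a methyl group, cis to C5 across that double bond. The step drawn here, read from left to right, is a Claisen-type [3,3]-sigmatropic rearrangement of an allyl vinyl or allyl aryl ether, sulfide or amine. Which bonds change? C2-C8 forms and O1-C5 breaks, and the atoms O1, C3, C2, C8, C4 and C5 make up the ring of six in which this happens. C2-C3 drops to a single bond, C3-O1 rises to a double bond, C4-C8 drops to a single bond and C5-C4 rises to a double bond. C3 ends as an aldehyde carbon, and C4 and C5 end as a terminal alkene.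

What would someone reason from this alone? The forecaster reasoned that the conjugation of the aryl ring with the vinyl ether would be partly lost on the way to the transition state. It reasoned that the methyl group on C8 would be brought close to the aryl-bearing end in the boat, which would raise that path. The forecaster thought that the polar carbon-oxygen bond would loosen readily. It expected the aryl group on C2 to encourage a looser forming bond. It guessed one figure for the barrier of the boat path and one length each for C2-C8 and O1-C5. The forecaster concluded that the transition state should be central, roughly midway along the path.

Now to the calculation. Here the level is ωB97M-V/def2-TZVP//B3LYP-D3(BJ)/def2-SVP in the gas phase, energies are told in electronic energy and a barrier is measured from the minimum at the reactant end of the path, save where something else is named. The step as a whole comes with a -12.7 kcal/mol reaction energy in electronic energy between the minima at the two ends of the path at ωB97M-V/def2-TZVP//B3LYP-D3(BJ)/def2-SVP in the gas phase. How high is the pass? The climb comes out as a 36.4 kcal/mol barrier in electronic energy above the minimum at the reactant end of the path at ωB97M-V/def2-TZVP//B3LYP-D3(BJ)/def2-SVP in the gas phase. The blind forecast of 31.0 kcal/mol for the barrier in electronic energy above the minimum at the reactant end of the path at ωB97M-V/def2-TZVP//B3LYP-D3(BJ)/def2-SVP in the gas phase lies 5.4 kcal/mol under the calculated value.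

What about the distances? At the saddle point the six ring atoms lie roughly as in the boat form of cyclohexane. Take the new bond: the calculation has C2-C8 measuring 1.56 Å at the product end of the path and C2-C8 measuring 2.53 Å at the transition state. The forecast of 2.30 Å for C2-C8 is 0.23 Å shorter than the calculated value. Now the bond that goes, where the optimised structures give O1-C5 measuring 1.43 Å at the reactant end of the path and O1-C5 measuring 2.06 Å at the transition state. The forecast of 1.95 Å for O1-C5 is 0.11 Å shorter than the calculated value and counts as a hit.

Is this a genuine saddle point? It carries a single imaginary frequency of 336i cm-1, and the path runs in one stage. Charges are IAO charges and bond orders are Wiberg bond orders in the IAO basis, at B3LYP-D3(BJ)/def2-SVP. Look at the four bonds that shift around the ring. You find C3-O1 with a bond order of 1.47 at the transition state and C5-C4 with a bond order of 1.44. Beside them stand C2-C3 with a bond order of 1.42 and C4-C8 with a bond order of 1.51.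

And the two bonds that form and break? C2-C8 has covered 23% of the way to its product bond order, and O1-C5 has covered 65% of the way to its product bond order. The two forming and breaking bonds have made 44% of their change in bond order on average. The blind forecast that the transition state would be central holds: the saddle point is central.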